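`C/[CH:1]=[CH:9]/[CH:6]=[CH:5]/Cl.C[CH:7]=[O:8]`

What has to change before any energy is worth asking about? C5-C7 forms and C1-O8 forms, and these are the only two new bonds. Around them the drawn structures shift: C6-C9 rises to a double bond, while C5-C6 drops to a single bond, C9-C1 drops to a single bond and C7-O8 drops to a single bond. Nothing breaks outright.

The starting molecules are the diene `C/[CH:1]=[CH:9]/[CH:6]=[CH:5]/Cl`, with chlorine on C5 and a methyl group on C1, and the aldehyde `C[CH:7]=[O:8]`. The product `C[C@H:1]1[CH:9]=[CH:6][C@@H:5](Cl)[C@H:7](C)[O:8]1` is a six-membered ring holding one oxygen. At the saddle point the reacting atoms form a ring of six atoms, and the arrangement is exo.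

How high is the barrier? That question is incomplete until the convention is fixed. Here it is: unless something else is named, an energy here is an electronic energy at B3LYP-D3(BJ)/def2-SVP in the gas phase, and a barrier is counted from the separated molecules. The saddle point and the minima on both sides were optimised at B3LYP-D3(BJ)/def2-SVP, and every other level named below is a single point on those structures.

With the convention in place, the calculation finds a barrier of 19.4 kcal/mol in electronic energy above the separated molecules at B3LYP-D3(BJ)/def2-SVP in the gas phase. And what does ring closure return? The product side is described by a reaction energy in electronic energy between the separate, relaxed molecules of the two sides at B3LYP-D3(BJ)/def2-SVP in the gas phase that comes to -26.4 kcal/mol.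

What remains of the barrier when the dispersion term is left out? The single points give a barrier of 27.7 kcal/mol in electronic energy above the separated molecules at B3LYP/def2-SVP//B3LYP-D3(BJ)/def2-SVP in the gas phase. Put as a shift, at B3LYP-D3(BJ)/def2-SVP, in electronic energy, the D3(BJ) dispersion term lowers the barrier, counted from the separated molecules, by 8.4 kcal/mol. For the products, this level has a reaction energy in electronic energy between the separate, relaxed molecules of the two sides at B3LYP/def2-SVP//B3LYP-D3(BJ)/def2-SVP in the gas phase that comes to -18.8 kcal/mol.

What does another basis set give? The computed result is a barrier of 19.5 kcal/mol in electronic energy above the separated molecules at B3LYP-D3(BJ)/6-31G(d)//B3LYP-D3(BJ)/def2-SVP in the gas phase. As a shift, going from B3LYP-D3(BJ)/def2-SVP to B3LYP-D3(BJ)/6-31G(d)//B3LYP-D3(BJ)/def2-SVP, in electronic energy in the gas phase, moves the barrier, counted from the separated molecules, by 0.1 kcal/mol, which counts as about the same. Alongside it stands a reaction energy in electronic energy between the separate, relaxed molecules of the two sides at B3LYP-D3(BJ)/6-31G(d)//B3LYP-D3(BJ)/def2-SVP in the gas phase that comes to -26.5 kcal/mol.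

Last question: what does the remaining level say of the same step? Its answer for the products is a reaction energy in electronic energy between the separate, relaxed molecules of the two sides at PBE0-D3(BJ)/def2-SVP//B3LYP-D3(BJ)/def2-SVP in the gas phase that comes to -33.9 kcal/mol. For the saddle point it yields a barrier of 17.9 kcal/mol in electronic energy above the separated molecules at PBE0-D3(BJ)/def2-SVP//B3LYP-D3(BJ)/def2-SVP in the gas phase. Against the geometry's own level, going from B3LYP-D3(BJ)/def2-SVP to PBE0-D3(BJ)/def2-SVP//B3LYP-D3(BJ)/def2-SVP, in electronic energy in the gas phase, lowers the barrier, counted from the separated molecules, by 1.5 kcal/mol.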